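Problem as set: take the fragmentation `NO[C:4](N)([OH:2])[CH2:1]O>>O[CH3:1].NO[C:4](N)=[O:2]`. How high is the barrier above the reactant, and is the transition state early, central or late? Give the answer in the following convention. The energies are electronic energies at B3LYP-D3/TZVP in the gas phase, each side as the set optimised it, each molecule on its own: the energies and the saddle point come from the RGD1 data set, which assigned the saddle point to this reaction with a trained classifier and reports no path followed from it at a DFT level. Ours are the bond orders (Wiberg, IAO basis) and the IAO charges, at B3LYP-D3(BJ)/def2-SVP on the set's geometries.

Solution. Read the structures before anything else. In the reactant, C4 bears an amino group, an aminooxy group, the hydroxyl group O2-H2 and the hydroxymethyl carbon C1. In the products, C1 is part of methanol and C4 is part of a carbonyl compound. So C1-C4 breaks, H2-O2 breaks and C1-H2 forms, while C4-O2 rises to a double bond. The reacting atoms O2, H2, C1 and C4 make a ring of four atoms at the transition state.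

What to expect without numbers? The forecaster reasoned that an unassisted hydrogen transfer in so small a ring should be costly. It thought the two lone-pair groups on C4 would support the emerging double bond and bring the cost down. For the geometry, the forecaster argued that oxygen keeps a tight grip on its hydrogen. It reasoned that C1 would need anionic character before taking the hydrogen up. H2 was therefore expected to sit noticeably off O2, and its contact to C1 was expected to be clearly stretched beyond a normal bond.

Now the calculation. For the climb it gives a barrier above the reactant that comes to 70.3 kcal/mol. On that height: the blind forecast of 62.0 kcal/mol for the barrier lies 8.3 kcal/mol under the calculated value. The two sides differ by a reaction energy that comes to -10.1 kcal/mol. The back reaction has an 80.4 kcal/mol reverse barrier above the separate products.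

The optimised saddle point has C1-H2 at 1.66 Å and H2-O2 at 1.13 Å and C1-C4 at 2.32 Å at the transition state. The forecast of 1.45 Å for C1-H2 is 0.21 Å shorter than the calculated value. As for the hydroxyl bond, the forecast of 1.25 Å for H2-O2 is 0.12 Å longer than the calculated value and counts as a hit.

How far has each bond come? In shares of change: C1-C4 has made 75% of its change in bond order, and H2-O2 has made 45% of its change in bond order. For the new bond, C1-H2 has made 27% of its change in bond order. At the transition state, C1-C4 is further along than C1-H2, and at the transition state, C1-C4 is further along than H2-O2. On average the three forming and breaking bonds stand at 49% of their change in bond order at the transition state. This is a central transition state.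

Answer: a barrier of 70.3 kcal/mol above the reactant at B3LYP-D3/TZVP; a central transition state.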